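I start from the groups in `Cl[C:4]([CH:5]=[CH2:3])=[CH2:6].FC(F)[CH:2]=[O:8]>>FC(F)[C@@H:2]1[CH2:6][C:4](Cl)=[CH:5][CH2:3][O:8]1`. Chlorine sits on C4, which is bonded to C5 and C6. The difluoromethyl group sits on C2, the aldehyde carbon, and O8 is double-bonded to C2.

Now the bonds. C6-C2 forms. C3-O8 forms. C2-O8 drops to a single bond. C6-C4 and C5-C3 each drop to a single bond, and C4-C5 rises to a double bond. The product ring has six atoms: C2, C6, C4, C5, C3 and O8.

As drawn, from left to right, this step is a hetero-Diels-Alder reaction of a diene with a heterodienophile.

How high should the climb be? The forecaster reasoned that the two fluorines would lower the aldehyde's empty orbital and make it a willing partner for the diene. It expected a barrier somewhat below that of an unactivated aldehyde.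

How much energy should the step release? The forecaster reasoned that three pi bonds would be traded for two single bonds and a new carbon-carbon pi bond. It argued that the strong carbonyl pi bond would keep the release under that of the all-carbon case.

Now I need numbers. Here the level is ωB97M-V/def2-TZVP//B3LYP-D3(BJ)/def2-SVP in the gas phase, energies are told in electronic energy and a barrier is measured from the separated molecules, save where something else is named. The calculation gives a barrier that comes to 18.8 kcal/mol above the separated molecules, in electronic energy at ωB97M-V/def2-TZVP//B3LYP-D3(BJ)/def2-SVP in the gas phase. As to the climb, the blind forecast of 27.0 kcal/mol for the barrier in electronic energy above the separated molecules at ωB97M-V/def2-TZVP//B3LYP-D3(BJ)/def2-SVP in the gas phase proved 8.2 kcal/mol too high.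

I go on to the other kinds of energy, one at a time. Zero-point energy is the vibrational energy that a molecule keeps even in its lowest state. With that term I have a barrier that comes to 20.8 kcal/mol above the separated molecules, in electronic energy with zero-point energy at ωB97M-V/def2-TZVP//B3LYP-D3(BJ)/def2-SVP in the gas phase. Enthalpy is next, and I find a barrier that comes to 19.9 kcal/mol above the separated molecules, in enthalpy at ωB97M-V/def2-TZVP//B3LYP-D3(BJ)/def2-SVP in the gas phase. Free energy brings a barrier that comes to 34.3 kcal/mol above the separated molecules, in free energy (harmonic, 1 atm) at ωB97M-V/def2-TZVP//B3LYP-D3(BJ)/def2-SVP in the gas phase. The low modes come next, with a barrier that comes to 34.7 kcal/mol above the separated molecules, in free energy (low modes after Grimme, 1 atm) at ωB97M-V/def2-TZVP//B3LYP-D3(BJ)/def2-SVP in the gas phase. Then I turn to the standard state. The harmonic treatment has a barrier that comes to 32.5 kcal/mol above the separated molecules, in free energy (harmonic, 1 M) at ωB97M-V/def2-TZVP//B3LYP-D3(BJ)/def2-SVP in the gas phase. The low-mode treatment has a barrier that comes to 32.8 kcal/mol above the separated molecules, in free energy (low modes after Grimme, 1 M) at ωB97M-V/def2-TZVP//B3LYP-D3(BJ)/def2-SVP in the gas phase.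

Now I keep the geometries and change the level. On the geometries optimised at B3LYP-D3(BJ)/def2-SVP, the saddle point's and those of the minima on both sides, the barrier in electronic energy above the separated molecules in the gas phase comes to 12.2 kcal/mol at B3LYP-D3(BJ)/def2-SVP, 17.7 kcal/mol at B3LYP/6-31G(d), 18.4 kcal/mol at M06-2X/def2-TZVP and 18.8 kcal/mol at ωB97M-V/def2-TZVP. I take the shifts one by one. First, going from B3LYP-D3(BJ)/def2-SVP to B3LYP/6-31G(d)//B3LYP-D3(BJ)/def2-SVP, in electronic energy in the gas phase, raises the barrier, counted from the separated molecules, by 5.5 kcal/mol. Second, going from B3LYP-D3(BJ)/def2-SVP to M06-2X/def2-TZVP//B3LYP-D3(BJ)/def2-SVP, in electronic energy in the gas phase, raises the barrier, counted from the separated molecules, by 6.2 kcal/mol.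

Where does the step lead? The path ends with a -31.8 kcal/mol reaction energy between the minima at the two ends of the path, in electronic energy at ωB97M-V/def2-TZVP//B3LYP-D3(BJ)/def2-SVP in the gas phase. I also note a -30.2 kcal/mol reaction energy between the minima at the two ends of the path, in electronic energy at B3LYP-D3(BJ)/def2-SVP in the gas phase. The calculation has a -34.6 kcal/mol reaction energy between the separate, relaxed molecules of the two sides, in electronic energy at ωB97M-V/def2-TZVP//B3LYP-D3(BJ)/def2-SVP in the gas phase. The blind forecast of -18.0 kcal/mol for the reaction energy in electronic energy between the separate, relaxed molecules of the two sides at ωB97M-V/def2-TZVP//B3LYP-D3(BJ)/def2-SVP in the gas phase proved 16.6 kcal/mol too high.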